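`CC(=O)OC[C@:3]1(C(F)(F)F)[CH2:4][C:8](=O)[O:1]1`

Both molecules as drawn are lactones with a four-membered ring. The ring atoms are O1, C3, C4 and C8: C4 is a methylene carbon and C8 is the carbonyl carbon of the lactone. In `CC(=O)OC[C@:3]1(C(F)(F)F)[CH2:4][C:8](=O)[O:1]1`, C3 bears a trifluoromethyl group and an acetoxymethyl group. In `CC(=O)c1ccc([C@@]2(C(F)(F)F)CC(=O)O2)cc1`, the trifluoromethyl group stays and a 4-acetylphenyl group stands in place of the acetoxymethyl group. For the acetoxymethyl member, the reaction with its labels is `CC(=O)OC[C@:3]1(C(F)(F)F)[CH2:4][C:8](=O)[O:1]1>>CC(=O)OC[C:3](C(F)(F)F)=[O:1].O=[C:8]=[CH2:4]`. In this step C4-C3 breaks and O1-C8 breaks, while C3-O1 and C4-C8 each rise to a double bond. Each member gives ketene, `[CH2:4]=[C:8]=O`, along with its own ketone, `CC(=O)OC[C:3](=[O:1])C(F)(F)F` or `CC(=O)c1ccc([C:3](=[O:1])C(F)(F)F)cc1`. The one change sits on C3, a reacting atom that gives up its bond to C4 and ends as the ketone's carbonyl carbon.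

From the structures one would expect an aryl ring on C3 to accommodate whatever partial charge develops at that atom. The forecaster reasoned that the ring would also conjugate with the emerging carbonyl. The forecaster thought the acetoxymethyl group would offer only a weak inductive pull through its methylene. The forecaster expected the 4-acetylphenyl member to have the lower barrier, and it guessed how wide the gap would be.

What follows is electronic energy at ωB97M-V/def2-TZVP on geometries from B3LYP-D3(BJ)/def2-SVP in the gas phase wherever nothing else is named, with each barrier counted from the reactant at its lowest located minimum. The blind forecast that the 4-acetylphenyl member would have the lower barrier does not hold: the barrier in electronic energy above the reactant at its lowest located minimum at ωB97M-V/def2-TZVP//B3LYP-D3(BJ)/def2-SVP in the gas phase for the acetoxymethyl member, 54.3 kcal/mol, is lower than that for the 4-acetylphenyl member, 58.6 kcal/mol. On the width of the gap, the blind forecast of 2.0 kcal/mol for the gap by which the 4-acetylphenyl member would lie below the other, both barriers taken in electronic energy above the reactant at its lowest located minimum at ωB97M-V/def2-TZVP//B3LYP-D3(BJ)/def2-SVP in the gas phase, came out 6.3 kcal/mol too large. With the 4-acetylphenyl group in place of the acetoxymethyl group on C3, the barrier in electronic energy above the reactant at its lowest located minimum at ωB97M-V/def2-TZVP//B3LYP-D3(BJ)/def2-SVP in the gas phase of the 4-acetylphenyl member lies 4.3 kcal/mol above that of the acetoxymethyl member. For comparison, the barrier in electronic energy above the reactant at its lowest located minimum at B3LYP-D3(BJ)/def2-SVP in the gas phase for the 4-acetylphenyl member, 53.0 kcal/mol, is lower than that for the acetoxymethyl member, 54.5 kcal/mol.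

The two transition states come next. The next bond to ask about is C4-C3, the ring bond at the atom that carries the change. Here, C4-C3 at the transition state of the acetoxymethyl member, 1.84 Å, is shorter than that bond at the transition state of the 4-acetylphenyl member, 2.21 Å. The other breaking bond is O1-C8. Across the ring, O1-C8 at the transition state of the acetoxymethyl member, 2.27 Å, is longer than that bond at the transition state of the 4-acetylphenyl member, 1.84 Å. How far the two bonds have come is a matter of bond orders, and bond orders are Wiberg bond orders in the IAO basis, at B3LYP-D3(BJ)/def2-SVP. On that scale, the mean share of their change in bond order that the two breaking bonds have made at the transition state of the acetoxymethyl member, 63%, and that at the transition state of the 4-acetylphenyl member, 62%, are about the same. Each member's own pair of bonds deserves a separate look. O1-C8 is further along than C4-C3 at the transition state of the acetoxymethyl member, and at the transition state of the 4-acetylphenyl member, C4-C3 and O1-C8 are about equally far along. For the evenness of the change, the synchronicity at the transition state of the 4-acetylphenyl member, 0.98, is larger than that at the transition state of the acetoxymethyl member, 0.68. Along the path, the transition state is late in both members. Where the step ends, the reaction energy in electronic energy between the separate, relaxed molecules of the two sides at ωB97M-V/def2-TZVP//B3LYP-D3(BJ)/def2-SVP in the gas phase for the acetoxymethyl member, 36.0 kcal/mol, is higher than that for the 4-acetylphenyl member, 32.6 kcal/mol.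

How does the barrier go with the O1-C8 distance at the transition state across this pair?

In this pair the lower barrier in electronic energy above the reactant at its lowest located minimum at ωB97M-V/def2-TZVP//B3LYP-D3(BJ)/def2-SVP in the gas phase goes with the longer O1-C8 distance at the transition state.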